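The methyl member: `O=C1CC[N+:6](=[CH2:3])[N-:8]1.C[CH:5]=[CH2:7]>>C[C@@H:5]1[CH2:3][N:6]2CCC(=O)[N:8]2[CH2:7]1`. The methoxy member: `O=C1CC[N+:6](=[CH2:3])[N-:8]1.CO[CH:5]=[CH2:7]>>CO[C@H:5]1[CH2:3][N:6]2CCC(=O)[N:8]2[CH2:7]1`. The pair shown is made of two reactions of a single class: each time, from left to right as drawn, a 1,3-dipolar cycloaddition of an azomethine imine to an alkene.

Both members have one and the same partner on the left-hand side, `O=C1CC[N+:6](=[CH2:3])[N-:8]1`: a five-membered ring with a carbonyl group bonded to N8, a formal negative charge on N8, a formal positive charge on N6, and a methylene end, C3, double-bonded to N6. The other partner on the left is an alkene with a methylene end, C7, double-bonded to C5: `C[CH:5]=[CH2:7]` in the methyl member, `CO[CH:5]=[CH2:7]` in the methoxy member. The right-hand side of each reaction is one neutral molecule, `C[C@@H:5]1[CH2:3][N:6]2CCC(=O)[N:8]2[CH2:7]1` for the methyl member and `CO[C@H:5]1[CH2:3][N:6]2CCC(=O)[N:8]2[CH2:7]1` for the methoxy member, with two five-membered rings that share N6 and N8. Two bonds form in both reactions, C3-C5 and N8-C7, and they close the new ring of C3, C5, C7, N8 and N6. C3-N6 drops to a single bond, C5-C7 drops to a single bond, and the formal charges on N6 and N8 are gone. The one group that is changed stands on C5: a methyl group in the methyl member, a methoxy group, bonded through its oxygen, in the methoxy member. On the left-hand side it sits on an alkene carbon, C5, an atom whose bonds change. On the right-hand side it sits on the same atom, now a ring carbon bonded to C3 and C7.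

For both members the reaction energy is taken between the separate, relaxed molecules of the two sides, right-hand side less left-hand side; reactants and products keep the structures optimised at B3LYP-D3(BJ)/def2-SVP, at whichever level their energy is computed; the four reaction energies are electronic energies, computed for the gas phase; reaction energies are ranked with their signs, the more negative being the lower, and not ranked at 1.0 kcal/mol or less apart. At B3LYP-D3(BJ)/def2-SVP the methyl member shows a reaction energy of -42.2 kcal/mol, the methoxy member one of -39.0 kcal/mol; the two differ by 3.2 kcal/mol, with the methyl member the lower. The reaction energies at ωB97M-V/def2-TZVP are -44.5 kcal/mol (the methyl member) and -41.8 kcal/mol (the methoxy member); the two differ by 2.7 kcal/mol, with the methyl member the lower. Subtracting the methyl member's reaction energy from the methoxy member's gives the energy of a formal exchange: the methoxy member's reaction forwards, the methyl member's backwards. As the level changes, the methyl member's reaction energy shifts by -2.3 kcal/mol, the methoxy member's by -2.8 kcal/mol; with its sign, the difference is +3.2 kcal/mol before and +2.7 kcal/mol after the change, 0.5 kcal/mol apart. For this class the count runs over 288 pairs, which draw on 303 reactions: 0.5 kcal/mol is the median size of a difference's change, 2.0 kcal/mol that of a reaction energy's shift; in eight pairs out of ten the change is 1.0 kcal/mol or less; for the 200 pairs that can be ranked at B3LYP-D3(BJ)/def2-SVP, the ranking at ωB97M-V/def2-TZVP is the same in 180, reversed in none and too close to call in 20; this pair was itself counted for the class. For a pair of the class that was not counted, no correction is applied: the difference at B3LYP-D3(BJ)/def2-SVP is taken over at ωB97M-V/def2-TZVP, and eight times out of ten that misses by 1.0 kcal/mol or less; the lower member stays the lower in 180 of 200 pairs that can be ranked; one reaction energy alone shifts by 2.0 kcal/mol in the median, at least double the 0.5 kcal/mol of a difference; what is measured is the change of level, not the error of either level. For this pair the rule is off by 0.5 kcal/mol, a miss within the 1.0 kcal/mol that covers eight pairs in ten; the methyl member stays the lower member, at B3LYP-D3(BJ)/def2-SVP and at ωB97M-V/def2-TZVP.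

How often such an estimate holds was counted on some computed cases of the class; for further cases it may hold less often.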